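`[Au+:1]<-1(<-[C:4](c2cc(ccc2[NH2:3])-c2ccc3C(=O)[C@@](CC)(CCc3c2)CC(O)=O)#[C:5]1C)<-[P:2](C(C)C)(C(C)C)C(C)C`

I start with the organic partner: an aryl ring carrying the alkyne C4-C5, and that alkyne sits on Au1. I write the whole step down.

`[Au+:1]<-1(<-[C:4](c2cc(ccc2[NH2:3])-c2ccc3C(=O)[C@@](CC)(CCc3c2)CC(O)=O)#[C:5]1C)<-[P:2](C(C)C)(C(C)C)C(C)C>>[Au:1](<-[P:2](C(C)C)(C(C)C)C(C)C)[C:4]1c2c([NH2+:3][C:5]=1C)ccc(c2)-c1cc2CC[C@@](CC)(CC(=O)O)C(c2cc1)=O`

The energies and structures rest on a neural network potential named OrbMol v2. Arrows in the drawing mark atoms through which ligands lend electrons to the metal, and arrows from neighbouring carbons stand for one side-on hold. I find such marks on C4, on C5 and on P2. The ligands of Au1 at the start include triisopropylphosphine. Now I walk along the organic partner. C5 carries a methyl group. C4 sits on the aryl ring, and the neighbouring ring carbon holds the amino group N3. That aryl ring also holds another aryl ring, fused to a saturated ring with a ketone. The ring carbon beside the ketone carries an ethyl group and an acetic acid arm. No label sits on that far end, and I leave it alone.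

I name the step. The step is the attack of an ortho heteroatom on an aryl alkyne bound to gold. By the drawing, C5-N3 forms while Au1-C5 breaks. In the end drawing, Au1 holds C4 and P2. A new ring runs through N3, C5, C4 and the aryl carbons, and N3 carries a positive charge. The complex bears one positive charge in all, with no counterion.

The drawing leaves me with questions. How far apart are C5 and N3 when the top comes? How far has Au1 let go of C5 by then? Where does the metal settle, and what happens to the alkyne?

I take the new bond first. At the top of the barrier C5-N3 is 2.33 Å, in the final form 1.52 Å. Then I look at the old one. At the top of the barrier Au1-C5 comes to 2.84 Å; it is 2.31 Å in the starting form and 3.08 Å in the final form. Next comes the metal on its remaining carbon. Au1-C4 passes from 2.31 Å through 2.11 Å at the top of the barrier to 2.07 Å. At the top of the barrier the angle Au1-C4-C5 comes to 113°; it is 74° in the starting form and 128° in the final form. The angle P2-Au1-C4 is 168° at the top of the barrier and 177° in the final form. Last, I check the alkyne itself. In the starting form C4-C5 is 1.23 Å, at the top of the barrier 1.26 Å, in the final form 1.33 Å.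

I turn to the energies. OrbMol v2 was fitted to ωB97M-V/def2-TZVPD; a small network taught at that level on like steps corrected its electronic energies. Zero-point energy is left out of the electronic energies. Barriers are counted from the starting form, in gas-phase electronic energy. The step climbs over a 16.6 kcal/mol barrier. One starting conformer underlies the barrier. The end lies 3.8 kcal/mol below the start. From there I note a barrier of 20.4 kcal/mol for the way back.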